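The case pairs the diazo compound `CC[C:4](C)=[N+:7]=[N-:6]` with the alkyne `C[C:8]#[C:3]C(F)(F)F`. Read from the drawn structures, the diazo carbon C4 carries an ethyl group and a methyl group and is joined to N7, which bears the formal positive charge; N6, at the end of the chain, bears the formal negative charge. In the alkyne, C8 carries a methyl group and C3 carries the trifluoromethyl group. The labelled reaction is `CC[C:4](C)=[N+:7]=[N-:6].C[C:8]#[C:3]C(F)(F)F>>CC[C@@:4]1(C)[N:7]=[N:6][C:3](C(F)(F)F)=[C:8]1C`.

The product `CC[C@@:4]1(C)[N:7]=[N:6][C:3](C(F)(F)F)=[C:8]1C` is a five-membered ring made of C4, N7, N6, C3 and C8. Two bonds form: C4-C8 is a new bond between the diazo carbon and the methyl-bearing alkyne carbon, and N6-C3 is a new bond between the terminal nitrogen and the carbon that holds the trifluoromethyl group. Within the partners, C4-N7 drops to a single bond, and the triple bond C8-C3 is drawn as a double bond in the ring. C4 ends with four different neighbours and is a stereocentre in the product. At the transition state the reacting atoms form a ring of five atoms.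

Three questions remain open once the drawing has been read. Does the ring close through an intermediate or in a single passage? Where along the bond changes does the energy reach its top, and how high is that top? And where does each of the two new bonds stand at the points at which the path can be inspected?

On the course of the path, the path runs in one stage. Two conventions are needed for what comes next. For the quantities that describe bonding, the charges are IAO charges and the bond orders are of Wiberg's kind, in the IAO basis. For the energies, energies are given in electronic energy at B3LYP-D3(BJ)/def2-SVP in the gas phase, unless something else is named, and a barrier is counted from the complex of the two partners.

The place to look on the reactant side of the path is the pair of gaps across which the ring has to close, from C4 to C8 and from N6 to C3. In the calculation, at 26% of the stretch of the path in which the bonds change the electronic energy at B3LYP-D3(BJ)/def2-SVP in the gas phase is 12.1 kcal/mol above the complex of the two partners, with C4-C8 at 2.43 Å (bond order 0.19), N6-C3 at 2.37 Å (0.17).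

The next matter is the position of the top. According to the computed path, the transition state comes at 33% of the stretch of the path in which the bonds change, and judged by how far the bond changes have come, the transition state is early. The height of that top is a barrier in electronic energy above the complex of the two partners at B3LYP-D3(BJ)/def2-SVP in the gas phase that comes to 12.6 kcal/mol. A single-point energy on the same geometry yields a barrier in electronic energy above the complex of the two partners at ωB97M-V/def2-TZVP//B3LYP-D3(BJ)/def2-SVP in the gas phase that comes to 12.9 kcal/mol.

How each new bond progresses is stated separately for each. For the carbon-carbon contact, C4-C8 is half changed at 49% of the stretch of the path in which the bonds change. For the nitrogen-carbon contact, N6-C3 is half changed at 58% of that stretch.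

What remains is the product side, where the same two distances and their bond orders are again the things to inspect, along with the energy relative to the starting complex. There, at 74% of the stretch of the path in which the bonds change the electronic energy at B3LYP-D3(BJ)/def2-SVP in the gas phase is 12.7 kcal/mol below the complex of the two partners, with C4-C8 at 1.80 Å (bond order 0.81), N6-C3 at 1.86 Å (0.73).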